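Bonds made and broken in `C[C:4](=[O:5])[C:2](C)=[CH2:3].C1[O:11][CH:7]1[CH3:1]>>C/[C:4]([OH:5])=[C:2](\C)[CH2:3][O:11]C[CH:7]=[CH2:1]`: O11-C3 and H1-O5 form, C1-H1 and C7-O11 break. Four changes of order go with them. C2-C3 drops to a single bond and C4-O5 drops to a single bond, while C4-C2 rises to a double bond and C7-C1 rises to a double bond.

Reading the drawing: in `[CH3:1][CH:7]1C[O:11]1`, O11 stands in a three-membered ring with C7 and an unlabelled methylene carbon, and C1 is the methyl group on C7. H1 leaves that methyl group and ends up on O5, the carbonyl oxygen of `[CH2:3]=[C:2](C)[C:4](C)=[O:5]`. O11 keeps its bond to the unlabelled ring carbon and bonds to C3, the methylene end of the alkene. That gives `[CH2:1]=[CH:7]C[O:11][CH2:3]/[C:2](C)=[C:4](/C)[OH:5]`: an enol at O5, and an ether in which O11 links C3 to an allyl chain carrying C7 and C1.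

The saddle point and the minima on both sides were optimised at B3LYP-D3(BJ)/def2-SVP; every other level here is a single point on those geometries. At the saddle point the reacting atoms form a ring of eight atoms: O11, C3, C2, C4, O5, H1, C1 and C7.

Open questions for later me: how high does this saddle point stand, and how far does that number differ from level to level?

Convention, written down once: barriers are counted from the separated molecules; unless something else is named they are given in electronic energy, in the gas phase, at B3LYP-D3(BJ)/def2-SVP. The calculation gives a barrier of 39.4 kcal/mol in electronic energy above the separated molecules at B3LYP-D3(BJ)/def2-SVP in the gas phase. The next level keeps the basis set, and there the saddle point comes out with a barrier of 45.2 kcal/mol in electronic energy above the separated molecules at B3LYP/def2-SVP//B3LYP-D3(BJ)/def2-SVP in the gas phase. Written as a shift, in electronic energy in the gas phase, the change from B3LYP-D3(BJ)/def2-SVP to B3LYP/def2-SVP//B3LYP-D3(BJ)/def2-SVP raises the barrier, counted from the separated molecules, by 5.8 kcal/mol. The last level has another functional and another basis set. On the same structures it yields a barrier of 53.4 kcal/mol in electronic energy above the separated molecules at M06-2X/def2-TZVP//B3LYP-D3(BJ)/def2-SVP in the gas phase. As a shift, in electronic energy in the gas phase, the change from B3LYP-D3(BJ)/def2-SVP to M06-2X/def2-TZVP//B3LYP-D3(BJ)/def2-SVP raises the barrier, counted from the separated molecules, by 14.0 kcal/mol.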